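Which bonds have to be made and which have to change, and between which labelled atoms, in the reaction `C/[N:1]=[N+:8](\C)[N-:7]c1ccc(F)cc1.FC(F)(F)[C:2]#[CH:4]>>C[N:1]1[N:8](C)[N:7](c2ccc(F)cc2)[CH:4]=[C:2]1C(F)(F)F`?

As drawn, from left to right, this step is a 1,3-dipolar cycloaddition of an azimine to an alkyne.

Two bonds have to be made, N1-C2 and N7-C4, and each joins an end of the azimine to a carbon of the alkyne. The double bond N1-N8 drops to a single bond, and the triple bond C2-C4 drops to a double bond. N8-N7 is drawn as a single bond on both sides of the arrow. No bond breaks as drawn, and no atom leaves either molecule.

The azimine is a chain of three nitrogen atoms, N1, N8 and N7, and each of them bears one substituent. N1, at one end of the chain, carries a methyl group and is doubly bonded to N8. N8, the middle atom, carries a methyl group of its own and the formal positive charge. N7, at the other end, carries the formal negative charge and a phenyl ring with fluorine para to the nitrogen. The two formal charges cancel, so the molecule is neutral overall.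

The alkyne has two different ends. C2 carries the trifluoromethyl group, whose carbon is not among the reacting atoms, and C4 carries one hydrogen atom. As drawn, the methyl-bearing end N1 pairs with C2, and the aryl-bearing end N7 pairs with C4.

What is new in the product is a five-membered ring of three nitrogen atoms and two carbon atoms, with no formal charge: N1 and N8 each bear their methyl group, N7 its fluorophenyl ring, C2 its trifluoromethyl group and C4 its hydrogen.

Counted from the separated molecules; in this class two molecules meet at the saddle point; all at B3LYP-D3(BJ)/def2-SVP in the gas phase, the geometries and harmonic frequencies too. Added here is the change in zero-point energy, the energy that a molecule's vibrations keep even at absolute zero. 7.1 kcal/mol in electronic energy, 8.0 kcal/mol with zero-point energy: a correction of +0.9 kcal/mol. Four in five of 338 counted reactions of the class show a correction from +0.7 kcal/mol to +1.3 kcal/mol, median +1.0 kcal/mol. Adding 1.0 kcal/mol to the electronic barrier of each of these reactions gave the one with zero-point energy to within 0.3 kcal/mol in at least four cases in five: the margin to keep. Here: 8.1 kcal/mol by the sum, 8.0 kcal/mol by the calculation: 0.1 kcal/mol apart, inside the margin.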